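The bonds to make and break in `CN(C)c1c[cH:6][cH:2][cH:3][c:4]1[O:7][CH2:9][CH:1]=[CH2:11]>>CN(C)C1=C[CH:6]=[CH:2][C@H:3]([CH2:11][CH:1]=[CH2:9])[C:4]1=[O:7]`: C3-C11 forms, O7-C9 breaks. The rest of the step is bond-order bookkeeping around those two.

Left side: a benzene ring of six carbons, with an oxygen on one ring carbon and a dimethylamino group on the next one along. In the labels, O7 is on C4, and the amino-bearing carbon is unlabelled. O7 holds the allyl chain: C9 is the methylene attached to oxygen, C1 is the middle carbon, C11 is the methylene end, and C1-C11 is drawn as the double bond. C4 has two ring neighbours, the amino-bearing carbon and C3, and only C3 carries a hydrogen.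

Where does C11 land? On C3, as drawn on the right side. So the chain changes ends: it leaves the oxygen at C9 and arrives at the ring through C11. The hydrogen on C3 stays where it is, and no hydrogen moves anywhere in this step.

What happens to the ring? C3 becomes a saturated carbon holding a hydrogen and the allyl chain, and it is a stereocentre as drawn. C3-C4 drops to a single bond, and C3-C2 drops to a single bond. C4-O7 rises to a double bond, giving a ketone at C4. C2-C6 rises to a double bond. In the chain, C1-C11 drops to a single bond and C9-C1 rises to a double bond, with C9 now the methylene end. The benzene ring is gone: the product is a six-membered cyclohexadienone, with the dimethylamino group still on its carbon, now one end of a ring double bond.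

At the saddle point, C3, C4, O7, C9, C1 and C11 form a ring of six atoms, and the shape is a boat. C3-C2 and C2-C6 change too and lie outside that ring.

Each number in a solvent rests on single points at the gas-phase geometries, in electronic energy at B3LYP-D3(BJ)/def2-SVP, and is set against the gas phase; the barrier is counted from the minimum at the reactant end of the path; up to 0.5 kcal/mol counts as about the same. The calculation gives a barrier of 32.4 kcal/mol in the gas phase. For acetonitrile, the conductor-like model lowers the barrier by 1.2 kcal/mol; SMD lowers it by 0.6 kcal/mol. For toluene, the conductor-like model lowers the barrier by 0.6 kcal/mol; SMD lowers it by 0.2 kcal/mol: the second counts as about the same as in the gas phase. In the conductor-like model the barrier comes out 0.6 kcal/mol lower in acetonitrile than in toluene. The charges are IAO charges. The labelled atoms are the ring carbons C2, C3, C4 and C6, the oxygen O7 and the allyl carbons C9, C1 and C11, and at them C3-C11 forms, O7-C9 breaks, C4-O7, C9-C1 and C2-C6 rise to double bonds, and C3-C4, C3-C2 and C1-C11 drop to single bonds. At the transition state the labelled atoms bear 0.25 e more charge, signs aside, than at the reactant end of the path. Of every 100 of the 2,962 steps computed alike whose labelled atoms bear over 0.10 e more charge, signs aside, at the transition state, acetonitrile in the conductor-like model lowers the barrier in 71, leaves it about the same in 20 and raises it in 9: this step is one of the 71 with the lower barrier; in SMD acetonitrile lowers this step's barrier. With the geometries unchanged, a better level, ωB97M-V/def2-TZVP, gives this step a gas-phase barrier of 42.5 kcal/mol.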